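In the step `c1c(c(Cl)ccc1)-c1noc(C)c1C(N(c1[c:9]c(ccc1Cl)/C(=N/O)C)C[CH:2]=[CH2:5])=O>>Clc1c(cccc1)-c1c(C(=O)N2c3c(ccc(/C(C)=N/O)[c:9]3[C@H:2](C2)[CH2:5])Cl)c(C)on1`, how much energy does the new bond between C9 and C2 demand? The change drawn is an attack of an aryl radical on an allyl group that makes a five-membered ring. In the reactant, C9 is the aryl carbon with the open valence, and its two ring neighbours are the carbon bearing the oxime group and the carbon bearing nitrogen. That nitrogen carries two further substituents: the acyl group built on the isoxazole ring, and the allyl group, whose methylene carbon joins C2, with C2 doubly bonded to the terminal carbon C5. The other ring neighbour of the nitrogen-bearing carbon holds a chlorine atom. C2-C9 forms and C5-C2 turns into a single bond; no drawn bond breaks. The product holds a new five-membered ring, fused to the benzene ring and containing the nitrogen, and the unpaired electron appears on the methylene carbon C5. How far apart are C2 and C9 at the saddle point, and how long is the alkene bond there? The two sides of the step give a C5-C2 length of 1.32 Å at the reactant end of the path and C5-C2 measuring 1.49 Å at the path's product end. The saddle point shows C2-C9 measuring 2.31 Å in the transition state, beside C5-C2 of length 1.34 Å at the saddle. The finished ring has C2-C9 measuring 1.53 Å at the path's end. For the energies, barriers count from the minimum on the reactant side, as gas-phase electronic energy. OrbMol v2 (a neural network potential) supplied both energies and geometries. How high is the climb to this saddle point? The ring closure has a 3.1 kcal/mol barrier. And where does the step come out? The computation shows a -32.8 kcal/mol reaction energy between the path's two minima. The barrier belongs to one starting conformer. The potential was built to copy ωB97M-V in def2-TZVPD.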